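`CO[C:2]1=[N:9][C@H:5](c2cccc(F)c2)[CH2:6]1`

A methoxy group on C2 and a fluorophenyl group on C5 are the two substituents of the ring in `CO[C:2]1=[N:9][C@H:5](c2cccc(F)c2)[CH2:6]1>>CO[C:2](/[N:9]=[CH:5]/c1cccc(F)c1)=[CH2:6]`. The fluorine stands meta to the aryl carbon that is joined to C5. C5 also bears one hydrogen and is a stereocentre, drawn with one defined configuration. C6 is a methylene group with two hydrogens, and N9 carries no substituent. The reactant is a four-membered ring of three carbons and one nitrogen, with one double bond inside it. That double bond joins C2 to N9; N9 is joined to C5, C5 to C6, and C6 back to C2. The reaction is a ring opening: C6-C5 breaks, and no bond forms between atoms that were apart. Along the three ring bonds that remain, C2-N9 drops to a single bond, C6-C2 rises to a double bond, and N9-C5 rises to a double bond. The product is an open chain in which C6 is a methylene end on C2, and C5, no longer a stereocentre, stands in the (E) form at its double bond to N9.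

41 reactions that we have computed ourselves make up a card (a summary in numbers, counted over reactions of one class) of this reaction's class: each is, as drawn, a four-electron ring opening of a 1-azetine; these reactions all start from a 2-methoxy-1-azetine with a group at position 4; for each the path counted is the one that forms the new carbon-nitrogen double bond in the (E) form. The setting: electronic energy, ωB97M-V/def2-TZVP//B3LYP-D3(BJ)/def2-SVP, the gas phase; a barrier is measured from the minimum at the reactant end of the path. The card's barriers have a median of 34.8 kcal/mol; eight of ten lie between 27.7 kcal/mol and 38.9 kcal/mol. The card's test on itself: each member is left out in turn and given the median of the others; the mean absolute error is 2.9 kcal/mol, and 54% of the estimates lie within two kcal/mol. Without this reaction in the count the card's median, its estimate, is 34.8 kcal/mol. Computed, this reaction's barrier comes to 34.2 kcal/mol. The range of eight in ten of the card's barriers has this one inside it. The estimate missed by 0.6 kcal/mol, too high; that is smaller than the card's mean error of 2.9 kcal/mol. At the saddle point, the card has C6-C5 between 2.12 Å and 2.17 Å in eight of ten reactions and estimates 2.16 Å; calculated: 2.16 Å.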